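`O=[C:4]=[CH:6]Cl.C1COC([CH:7]=[O:2])O1`

Note to self, reading the drawing: chlorine and one hydrogen sit on C6, the end carbon of `O=[C:4]=[CH:6]Cl`, and C6 is doubly bonded to C4, the central carbon. C4 carries no substituent besides C6 and an unlabelled oxygen, to which it is also doubly bonded. This molecule is chloroketene. The other molecule, `[O:2]=[CH:7]C1OCCO1`, is an aldehyde. Its formyl carbon is C7, which holds one hydrogen and is doubly bonded to the carbonyl oxygen O2. The group on C7 is a dioxolane ring, joined through its acetal carbon, the ring carbon that lies between the two ring oxygens. That ring has five members: two oxygens and three carbons. So the carbon next to C7 bears two oxygens and one hydrogen.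

With the labels in place, the whole change is `O=[C:4]=[CH:6]Cl.C1COC([CH:7]=[O:2])O1>>O=[C:4]1[C@H:6](Cl)[C@H:7](C2OCCO2)[O:2]1`. Two bonds form: C6-C7 joins the end carbon of the chloroketene to the formyl carbon, and C4-O2 joins its central carbon to the aldehyde oxygen. C6-C4 drops to a single bond, and C7-O2 drops to a single bond.

The product `O=[C:4]1[O:2][C@@H:7](C2OCCO2)[C@H:6]1Cl` is a lactone with a four-membered ring. Going round that ring: C4, C6, C7, O2, and back to C4. C4 is now the lactone carbonyl carbon and keeps the unlabelled oxygen as its doubly bonded oxygen. O2 is the ring oxygen, bonded to C4 and C7. Chlorine and its hydrogen stay on C6, right next to the carbonyl carbon. The dioxolane ring and its hydrogen stay on C7, which also bears the ring oxygen. C6 and C7 are both drawn as stereocentres, adjacent on the ring. The dioxolane ring itself is carried through intact.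

As drawn, this reaction is a [2+2] cycloaddition of a ketene with a carbonyl compound to a beta-lactone; a card of that class is counted over 36 such reactions that we have computed ourselves, each with a path that joins its two ends; all of them pair a monosubstituted ketene with an aliphatic aldehyde, and vary in the group on the ketene's end carbon and in the group that bears the formyl group. A barrier counts from the separated molecules; all energies are electronic, at ωB97M-V/def2-TZVP//B3LYP-D3(BJ)/def2-SVP in the gas phase. The card's median barrier is 17.1 kcal/mol, and eight of ten of its barriers lie between 11.7 kcal/mol and 22.3 kcal/mol. The card's test on itself: each member is left out in turn and given the median of the others; the mean absolute error is 3.3 kcal/mol, and 44% of the estimates lie within two kcal/mol. For this reaction the estimate, the median of the other members, is 17.2 kcal/mol. The barrier from the calculation itself is 14.5 kcal/mol. This barrier lies inside the span in which eight of ten of the card's barriers lie. The estimate missed by 2.7 kcal/mol, too high; that is smaller than the card's mean error of 3.3 kcal/mol. At the saddle point, C6-C7: between 2.17 Å and 2.48 Å in eight of ten of the card's reactions, 2.31 Å by the card's estimate, 2.20 Å in the calculation; C4-O2: between 1.66 Å and 1.99 Å in eight of ten of the card's reactions, 1.87 Å by the card's estimate, 2.00 Å in the calculation. Judged by how far the bond changes have come, the transition state is early.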